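Both ends of this step keep every bond, and one drawing serves for both: `c1[c:3]([C:2]([NH:5][c:7]2[cH:1]c(cs2)-c2ccccn2)=[O:6])[cH:8]ccc1`. What happens here is a turn about the carbon-nitrogen bond of an N-aryl amide. The thiophene ring stays attached to N5 through C7, and its pyridine ring stays on the ring carbon beyond C1, joined through the pyridine carbon next to the ring nitrogen. The phenyl ring stays on C2 through C3. Behind coordinates and energies stands OrbMol v2, a neural network potential.

Look at what sits on the moving part. The axis C2-N5 joins the carbonyl carbon to the amide nitrogen. C2 carries O6 and the phenyl ring, whose ring carbons C8 and its opposite partner flank C3. N5 carries H5 and the thiophene ring, whose sulfur and C1 flank C7. Two further single bonds lie at either end of the axis, C2-C3 and N5-C7, and each of them links the amide to a ring.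

The drawing leaves several matters open. Which neighbour of N5 lies on the side of O6 at each end of the step? How far do those neighbours swing, and where are they at the top? How much does the axis stretch there, and does the carbonyl bond respond? Does N5 keep its three bonds in one plane? Do the two rings stay put while the amide turns? What does the crossing cost?

Begin with the swing. The side of O6 is held by C7 in the form it leaves and by H5 in the form it reaches. The torsion angle O6-C2-N5-H5 reads 70° at the transition state, against about -170° in the form it leaves and about 0° in the form it reaches. The torsion angle O6-C2-N5-C7 is about 0° in the form it leaves, -59° at the saddle and about -160° in the form it reaches. At the transition state C7 and H5 straddle the carbonyl plane and lean toward O6.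

Now take the bonds of the amide and the atom at its centre. C2-N5 is 1.37 Å in the form it leaves, 1.45 Å at the saddle and 1.38 Å in the form it reaches. C2-O6 passes from 1.21 Å through 1.20 Å at the saddle to 1.21 Å. The sum of the three bond angles at N5 moves from 360° through about 340° at the transition state to 357°.

The rings take part as well. A turn about N5-C7 comes with the motion. The departure from flat about N5-C7 is about 0° in the form it leaves, about 20° in the transition structure and about 45° in the form it reaches. On the other side of the amide, the phenyl ring has its own course. The departure from flat about C2-C3 is about 25° in the form it leaves, about 5° in the transition state and about 40° in the form it reaches.

OrbMol v2 was fitted to ωB97M-V in def2-TZVPD. On that footing, the cost of the crossing can be read in turn.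

Energies are gas-phase electronic energy, counted from the starting form, except where stated. The path crosses a saddle point 14.4 kcal/mol above the start in electronic energy. A single starting conformer stands behind the barrier. The thermal treatment gives 13.7 kcal/mol as the free energy of activation at 298 K and one atmosphere (low modes treated after Grimme). The second minimum sits 1.4 kcal/mol above the first in electronic energy. In free energy at 298 K, the end minus the start is 1.4 kcal/mol. The profile also carries a return barrier of 13.0 kcal/mol in electronic energy.

Just one of the two ways over the top was computed.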